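What can be read off before anything is computed? The dipole is `[N-:7]=[N+:2]=[O:9]`, a chain of three atoms with N7 at one end, N2 in the middle and O9 at the other end. The alkene is `CC(C)(C)OC(=O)[CH:8]=[CH2:6]`. Its C8 carries the tert-butyl ester group and one hydrogen, while C6 is a methylene end with two hydrogens. The two carbons differ and the two ends of the chain differ. Which end meets which carbon?

Two answers exist. The first is the substituted carbon at oxygen path, drawn as `[N-:7]=[N+:2]=[O:9].CC(C)(C)OC(=O)[CH:8]=[CH2:6]>>CC(C)(C)OC(=O)[C@H:8]1[O:9][N:2]=[N:7][CH2:6]1`: O9-C8 forms and N7-C6 forms. The second is the substituted carbon at nitrogen path, drawn as `[N-:7]=[N+:2]=[O:9].CC(C)(C)OC(=O)[CH:8]=[CH2:6]>>CC(C)(C)OC(=O)[C@@H:8]1[N:7]=[N:2][O:9][CH2:6]1`: O9-C6 forms and N7-C8 forms. Each path closes a ring of five atoms from the same starting molecules, and each drawn product has N7 doubly bonded to N2, O9 singly bonded to N2 and C6 singly bonded to C8. The ester-bearing carbon sits next to O9 in the first ring and next to N7 in the second. A drawing alone cannot say how high either pass is.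

What might one guess from the structures alone? The forecaster reasoned that N7 would be the nucleophilic end of the dipole, probably mistakenly, since in nitrous oxide that role usually falls to the oxygen. It reasoned that the ester group would make C6 the electrophilic end of the alkene. On that basis the forecaster expected that the bond from N7 to C6 would be the most productive pairing. It argued that a carbon-oxygen bond would form later than a carbon-nitrogen bond. It thought that C8 at the oxygen end would keep the ester group farther from the dipole. The forecaster judged that both effects would reinforce each other. The forecaster expected that the substituted carbon at oxygen path would have the lower barrier.

For the energies that come now, unless something else is named, barriers are counted from the separated molecules and given in electronic energy, in the gas phase, at ωB97M-V/def2-TZVP//B3LYP-D3(BJ)/def2-SVP. The blind forecast that the substituted carbon at oxygen path would have the lower barrier does not hold: the barrier in electronic energy above the separated molecules at ωB97M-V/def2-TZVP//B3LYP-D3(BJ)/def2-SVP in the gas phase on the substituted carbon at oxygen path, 27.9 kcal/mol, and that on the substituted carbon at nitrogen path, 27.2 kcal/mol, are about the same.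

Two barriers say nothing yet of what the saddle points look like, and a sceptic wants the geometry next. In both paths the reacting atoms form a ring of five atoms at the transition state, and the carbonyl group on C8 is s-cis. How far apart are the reacting atoms there? With C8 going to oxygen, the optimised structure has O9-C8 at 2.11 Å and N7-C6 at 1.92 Å at the transition state of the substituted carbon at oxygen path. With C8 going to nitrogen, the rival structure shows O9-C6 at 1.98 Å and N7-C8 at 2.06 Å at the transition state of the substituted carbon at nitrogen path.

Lengths need a yardstick before anyone speaks of progress along the path, and charges need a definition: by bond order is meant the Wiberg bond order in the IAO basis, by charge the IAO charge, at B3LYP-D3(BJ)/def2-SVP. Where does each saddle point stand between the two sides? The transition state is central in both paths.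

What do the alkene carbons carry at that point? In the first structure they show a charge of -0.12 e on C8 at the transition state of the substituted carbon at oxygen path and a charge of -0.24 e on C6. In the second they show a charge of -0.18 e on C6 at the transition state of the substituted carbon at nitrogen path and a charge of -0.19 e on C8. The ends of the chain remain to be checked, and here the two paths are about the same in the charge on O9 and the charge on N7, all at the transition state.

Back to the energies, then. How wide is the gap between the two barriers? The barrier in electronic energy above the separated molecules at ωB97M-V/def2-TZVP//B3LYP-D3(BJ)/def2-SVP in the gas phase of the substituted carbon at nitrogen path and that of the substituted carbon at oxygen path lie 0.7 kcal/mol apart, which counts as about the same. What may be said of a ranking? The substituted carbon at nitrogen path and the substituted carbon at oxygen path lie too close to name a winner.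

Do the products tell the paths apart? The reaction energy in electronic energy between the separate, relaxed molecules of the two sides at ωB97M-V/def2-TZVP//B3LYP-D3(BJ)/def2-SVP in the gas phase on the substituted carbon at oxygen path, -9.2 kcal/mol, and that on the substituted carbon at nitrogen path, -8.5 kcal/mol, are about the same.

And the level used for the geometries, what does it give for the two barriers? The barrier in electronic energy above the separated molecules at B3LYP-D3(BJ)/def2-SVP in the gas phase on the substituted carbon at oxygen path, 22.7 kcal/mol, and that on the substituted carbon at nitrogen path, 22.7 kcal/mol, are about the same.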